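Read as drawn, `CC(=O)N(C)[C:1]1=[CH:8][C@H:2]2O[C@@H:5]1[CH:6]=[CH:3]2>>CC(=O)N(C)[c:1]1[cH:8][cH:2]o[cH:5]1.[CH:3]#[CH:6]` carries a single substituent on its reacting carbons: C1 bears the nitrogen of a tertiary amide, and that nitrogen also holds a methyl group and an acetyl group. C8, C2, C5, C6 and C3 each bear one hydrogen, and a bridging oxygen joins C2 to C5. The step drawn here, read from left to right, is a retro-Diels-Alder loss of an alkyne from a 7-oxanorbornadiene to a furan.

In the reactant `CC(=O)N(C)[C:1]1=[CH:8][C@@H:2]2[CH:3]=[CH:6][C@H:5]1O2` the skeleton is a bicycle with C2 and C5 as its bridgeheads. Three bridges span these two carbons: the oxygen, the pair C8 and C1, and the pair C3 and C6. Each carbon bridge is drawn with a double bond, C8-C1 in one and C6-C3 in the other. The oxygen bridge and the C8-C1 bridge, with the two bridgeheads, make a five-membered ring. The oxygen bridge and the C6-C3 bridge make a second five-membered ring, and the two carbon bridges make a six-membered ring of carbon alone.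

The substituent gives the skeleton two different sides. C1, the amide-bearing carbon, is bonded directly to the bridgehead C5, whereas the bridgehead C2 has C8, with its hydrogen, as neighbour. The pair C3 and C6 carries hydrogen alone.

Two bonds break, C2-C3 and C5-C6, one at each bridgehead. Those two breaks release the pair C3 and C6 as the alkyne `[CH:3]#[CH:6]`, and C6-C3 rises to a triple bond. The step makes no bond between atoms that were unconnected in the reactant. What remains is the ring of C1, C8, C2, the oxygen and C5, now the furan `CC(=O)N(C)[c:1]1[cH:8][cH:2]o[cH:5]1`. Written with localised double bonds, this ring shows three further changes: C2-C8 rises to a double bond, C1-C5 rises to a double bond, and C8-C1 drops to a single bond. The oxygen still joins C2 to C5, and the amide stays on C1, which in the furan is bonded to C5 and C8. The structures fix the two ends of the step and nothing between them. The methyl group and the acetyl group on the nitrogen stand outside the list of changing bonds.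

Counted from the minimum at the reactant end of the path, the energies are electronic, at B3LYP-D3(BJ)/def2-SVP in the gas phase; how far a bond has come is measured by the share made of its change in Wiberg bond order from end to end of the path. 36.7 kcal/mol up to the saddle point, +13.5 kcal/mol from end to end of the path. At the saddle point C2-C3 measures 2.19 Å (bond order 0.38) and C5-C6 measures 2.14 Å (bond order 0.40). There the two breaking bonds have come 60% of their way on the mean; in its class, 90 steps computed alike, the median is 60% and eight of ten lie between 59% and 62%: this step lies at that median. Of these steps the half with a reaction energy of +11.2 kcal/mol or under has its saddle points at a median of 60%, the other half at 61%: within a point of each other: in this class the two halves do not part; this step is of the more uphill half. Its class beside two others computed alike, in the order of their median reaction energies; each gives that median and the median of how far the bonds have come at the saddle points: a retro-Diels-Alder loss of dinitrogen from a 3,6-dihydropyridazine to a diene, 274 steps: -31.5 kcal/mol, 38%; a 6 pi electrocyclic ring closure, 174 steps: -22.7 kcal/mol, 40%; this step's class, 90 steps: +11.2 kcal/mol, 60%. On a next step of this step's class allow for 2 points to either side of the class's median: eight of ten or more of its steps lie within that.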